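Let us put the structures on the board and look at what sits on the reacting atoms. All four members share one dipole, `O=C1CC[N+:1](=[CH2:6])[N-:3]1`. Its ring has five atoms: the two nitrogens, a carbonyl carbon and two methylene carbons. N3 carries the formal negative charge and has the carbonyl group right beside it. N1 carries the formal positive charge and holds C6, a methylene group outside the ring, by a double bond. The alkene of the first member is `CC(C)O[CH:2]=[CH2:9]`, with the isopropoxy group on C2 and only hydrogens on C9. The whole reaction as drawn is `O=C1CC[N+:1](=[CH2:6])[N-:3]1.CC(C)O[CH:2]=[CH2:9]>>CC(C)O[C@@H:2]1[CH2:6][N:1]2CCC(=O)[N:3]2[CH2:9]1`. C6-C2 forms and N3-C9 forms. C6-N1 drops to a single bond, and C2-C9 drops to a single bond. The product `CC(C)O[C@@H]1CN2CCC(=O)N2C1` holds two five-membered rings that share the nitrogen-nitrogen bond.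

From member to member, only the group on C2 changes. The other three alkenes are `[CH2:9]=[CH:2]B(OC)OC`, `[CH2:9]=[CH:2]C1CCC1` and `[CH2:9]=[CH:2]CCC`. The varied group therefore sits directly on a reacting atom, the carbon that bonds to C6. We can sort the members by the atom that joins the group to C2. In the isopropoxy member it is an oxygen, in the dimethoxyboryl member a boron with two methoxy groups of its own, and in the cyclobutyl and propyl members a carbon. That carbon belongs to a four-membered ring in the cyclobutyl member and heads an open chain in the propyl member.

From the structures one would expect the barriers to depend on how each group on C2 copes with the electronic demands of this pairing, and on how much it would hinder the approach of C6. The forecaster reasoned that the empty orbital on boron would accept negative character at C2. It also reasoned that the boryl group would pull the alkene's empty orbital down toward the dipole's filled one. The forecaster judged that the dimethoxyboryl member would have the lowest barrier. The forecaster argued that lone-pair donation from the isopropoxy group would raise the alkene's filled orbital and would outweigh the oxygen's awkward place on C2. It judged that this member would come second. The forecaster thought that the slender propyl group could rotate away from the dipole. It thought that the compact, branched cyclobutyl ring would get in the dipole's way. It concluded that the propyl member would come third and the cyclobutyl member would come highest.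

Turning to the calculation, here the level is ωB97M-V/def2-TZVP//B3LYP-D3(BJ)/def2-SVP in the gas phase, energies are told in electronic energy and a barrier is measured from the separated molecules, save where something else is named. Each member's transition state is the endo one; the exo paths are not compared here. For the four barriers, the blind forecast that the barriers would rise in the order the dimethoxyboryl member, the isopropoxy member, the propyl member and the cyclobutyl member does not hold: in rising order of the barrier in electronic energy above the separated molecules at ωB97M-V/def2-TZVP//B3LYP-D3(BJ)/def2-SVP in the gas phase: the dimethoxyboryl member, 4.5 kcal/mol; the cyclobutyl member, 10.7 kcal/mol; the propyl member, 11.9 kcal/mol; the isopropoxy member, 14.1 kcal/mol. That gives a range of 9.6 kcal/mol between the lowest and the highest value of the barrier in electronic energy above the separated molecules at ωB97M-V/def2-TZVP//B3LYP-D3(BJ)/def2-SVP in the gas phase in the series.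

We take the reaction energy next. In rising order of the reaction energy in electronic energy between the separate, relaxed molecules of the two sides at ωB97M-V/def2-TZVP//B3LYP-D3(BJ)/def2-SVP in the gas phase: the cyclobutyl member, -45.4 kcal/mol, and the propyl member, -45.2 kcal/mol, about the same; the dimethoxyboryl member, -43.8 kcal/mol; the isopropoxy member, -41.7 kcal/mol. Does the reaction energy go along with the barrier here? Among the four members, in three of the five pairs that differ in both, the lower barrier in electronic energy above the separated molecules at ωB97M-V/def2-TZVP//B3LYP-D3(BJ)/def2-SVP in the gas phase goes with the lower reaction energy between the separate, relaxed molecules of the two sides, in the other two with the higher: the two do not go one way together; in one further pair the barrier differs though the reaction energy does not.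

Now we step to the transition states themselves, and the bond orders are of Wiberg's kind, in the IAO basis and the charges are IAO charges, at B3LYP-D3(BJ)/def2-SVP. Along the path, the transition state is early in all four members. Let us measure the new bond at C2: in rising order of the length of C6-C2 at the transition state: the isopropoxy member, 2.11 Å; the propyl member, 2.15 Å, and the cyclobutyl member, 2.16 Å, about the same; the dimethoxyboryl member, 2.24 Å. Over at N3, in rising order of the length of N3-C9 at the transition state: the dimethoxyboryl member, 2.09 Å; the cyclobutyl member, 2.22 Å, and the isopropoxy member, 2.24 Å, and the propyl member, 2.25 Å, about the same.

How far has each new bond come? In rising order of the share of its change in bond order that N3-C9 has made at the transition state: the propyl member, 31%, and the isopropoxy member, 32%, and the cyclobutyl member, 33%, about the same; the dimethoxyboryl member, 40%. C6-C2 has covered 43% of the way to its product bond order at the transition state of the isopropoxy member, C6-C2 has covered 41% of the way to its product bond order at the transition state of the propyl member, and C6-C2 has covered 41% of the way to its product bond order at the transition state of the cyclobutyl member. C6-C2 has covered 37% of the way to its product bond order at the transition state of the dimethoxyboryl member, and at the transition state of the dimethoxyboryl member, N3-C9 and C6-C2 are about equally far along.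

Now we look at C2, the carbon that carries the varied group. In rising order of the charge on C2 at the transition state: the dimethoxyboryl member, -0.34 e; the cyclobutyl member, -0.17 e, and the propyl member, -0.16 e, about the same; the isopropoxy member, 0.02 e. Does the charge on C2 go along with the barrier here? Among the four members, in every pair that differs in both, the lower barrier in electronic energy above the separated molecules at ωB97M-V/def2-TZVP//B3LYP-D3(BJ)/def2-SVP in the gas phase goes with the more negative charge on C2 at the transition state; in one further pair the barrier differs though that charge does not.

We cross the alkene to C9, its methylene carbon. In rising order of the charge on C9 at the transition state: the isopropoxy member, -0.27 e; the cyclobutyl member, -0.24 e, and the propyl member, -0.24 e, about the same; the dimethoxyboryl member, -0.19 e. And does the charge on C9 go along with the barrier? Among the four members, in every pair that differs in both, the lower barrier in electronic energy above the separated molecules at ωB97M-V/def2-TZVP//B3LYP-D3(BJ)/def2-SVP in the gas phase goes with the less negative charge on C9 at the transition state; in one further pair the barrier differs though that charge does not.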